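What can the drawing vouch for before any number enters? The step as drawn is `C[CH:2]=[N+:4]=[N-:3].C[C:8](C)=[CH:5]C1OCCO1>>C[C@H:2]1[N:4]=[N:3][C:8](C)(C)[C@H:5]1C1OCCO1`. On the left stands a diazo carbon, C2, carrying a methyl group and a hydrogen, with N4 bonded to it and N3 at the end of the chain. Beside it stands an alkene whose C8 carries two methyl groups and whose C5 carries a hydrogen and a five-membered ring with two oxygens in it. The two alkene ends are thus different, and the drawing says which end meets which: C2-C5 forms and N3-C8 forms. A five-membered ring closes through C2, N4, N3, C8 and C5. C2-N4 drops to a single bond, and so does C5-C8.

The step drawn here, read from left to right, is a 1,3-dipolar cycloaddition of a diazo compound to an alkene.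

What does the drawing leave open? It carries no energy at all, and energy is what a sceptic has to ask for. The saddle point, where the reacting atoms form a ring of five atoms, and the minima on both sides were optimised at B3LYP-D3(BJ)/def2-SVP. Every other level here is a single point on those structures. How far does the barrier differ from level to level? And how high does it stand at each? Neither question has a meaning until the convention is fixed: the setting, unless another is named: electronic energy, B3LYP-D3(BJ)/def2-SVP, the gas phase, with a barrier measured from the separated molecules.

Take the differences before the values, one level at a time. Set against B3LYP-D3(BJ)/def2-SVP, B3LYP/6-31G(d)//B3LYP-D3(BJ)/def2-SVP raises the barrier, counted from the separated molecules, by 9.0 kcal/mol; both barriers are in electronic energy in the gas phase.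

The next level to ask about keeps that basis set. Set against B3LYP-D3(BJ)/def2-SVP, B3LYP-D3(BJ)/6-31G(d)//B3LYP-D3(BJ)/def2-SVP moves the barrier, counted from the separated molecules, by 0.6 kcal/mol: the two values count as about the same; both barriers are in electronic energy in the gas phase.

What remains is a change of functional and of basis set at once. Set against B3LYP-D3(BJ)/def2-SVP, ωB97X-D/def2-TZVP//B3LYP-D3(BJ)/def2-SVP raises the barrier, counted from the separated molecules, by 7.4 kcal/mol; both barriers are in electronic energy in the gas phase.

Now the values themselves, in that order, starting from the reference. The saddle point stands at a 9.5 kcal/mol barrier above the separated molecules, in electronic energy at B3LYP-D3(BJ)/def2-SVP in the gas phase. Then comes an 18.5 kcal/mol barrier above the separated molecules, in electronic energy at B3LYP/6-31G(d)//B3LYP-D3(BJ)/def2-SVP in the gas phase. The next entry is an 8.9 kcal/mol barrier above the separated molecules, in electronic energy at B3LYP-D3(BJ)/6-31G(d)//B3LYP-D3(BJ)/def2-SVP in the gas phase. The last level brings a 16.9 kcal/mol barrier above the separated molecules, in electronic energy at ωB97X-D/def2-TZVP//B3LYP-D3(BJ)/def2-SVP in the gas phase.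

One question is still unasked: what separates the two sides of the step as drawn, the alkene and diazo compound on the left and the closed ring on the right? The same levels answer it in the same order. The reference level has a reaction energy that comes to -38.5 kcal/mol between the separate, relaxed molecules of the two sides, in electronic energy at B3LYP-D3(BJ)/def2-SVP in the gas phase. Then comes a reaction energy that comes to -31.1 kcal/mol between the separate, relaxed molecules of the two sides, in electronic energy at B3LYP/6-31G(d)//B3LYP-D3(BJ)/def2-SVP in the gas phase. The next entry is a reaction energy that comes to -40.9 kcal/mol between the separate, relaxed molecules of the two sides, in electronic energy at B3LYP-D3(BJ)/6-31G(d)//B3LYP-D3(BJ)/def2-SVP in the gas phase. The last level brings a reaction energy that comes to -40.7 kcal/mol between the separate, relaxed molecules of the two sides, in electronic energy at ωB97X-D/def2-TZVP//B3LYP-D3(BJ)/def2-SVP in the gas phase.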